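Of the two new bonds in this ring, which one comes first? Here is the step on the board: `[CH:5]#[N+:9][NH-:6].C/[CH:2]=[N:8]/c1ccc(Cl)cc1>>C[C@@H:2]1[NH:6][N:9]=[CH:5][N:8]1c1ccc(Cl)cc1`. The step drawn here, read from left to right, is a 1,3-dipolar cycloaddition of a nitrile imine to an imine. Partner A is `[CH:5]#[N+:9][NH-:6]`, which bears C5, N6 and N9, and partner B is `C/[CH:2]=[N:8]/c1ccc(Cl)cc1`, which bears C2 and N8.

Read the drawing with me. C5 carries one hydrogen and a triple bond to N9, which bears the formal positive charge. N6, next to N9, carries one hydrogen and the formal negative charge. C2 carries a methyl group and a double bond to N8, and N8 bears the chlorophenyl group. Two bonds form, C5-N8 and N6-C2. N8-C2 drops to a single bond, and C5-N9 ends up as a double bond. The product is a five-membered ring with the methyl group on C2 and the chlorophenyl group on N8.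

Now go to the transition state and ask how long each new bond is there. The optimised structure has C5-N8 at 2.00 Å and N6-C2 at 2.54 Å at the transition state. Bond orders are Wiberg bond orders in the IAO basis and charges are IAO charges, at B3LYP-D3(BJ)/def2-SVP. How far has each new bond come by this point? The bond order of C5-N8 at the transition state, 0.36, is larger than that of N6-C2, 0.13. In terms of progress, C5-N8 has made 33% of its change in bond order at the transition state, and N6-C2 has made 13% of its change in bond order. And the bonds that have to give way? You find a bond order of 1.69 for N8-C2, beside a bond order of 1.98 for C5-N9.

Where does this point lie between reactant and product? The transition state is early, and the path runs in two stages through a single transition state, with no minimum between them. Here is the answer to our opening question: along the path C5-N8 changes before N6-C2.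

Now the cost. Unless something else is named, an energy here is an electronic energy at PBE0-D3(BJ)/def2-SVP on geometries from B3LYP-D3(BJ)/def2-SVP in the gas phase, and a barrier is counted from the complex of the two partners. How high is the climb? The calculation puts the step at a 9.0 kcal/mol barrier in electronic energy above the complex of the two partners at PBE0-D3(BJ)/def2-SVP//B3LYP-D3(BJ)/def2-SVP in the gas phase. What does it take to bend each partner into shape? Here the electronic distortion energy of partner B at B3LYP-D3(BJ)/def2-SVP in the gas phase, 1.5 kcal/mol, is smaller than that of partner A, 17.2 kcal/mol. Once bent, the two meet with an electronic interaction energy of -16.8 kcal/mol between the two distorted partners at the transition state at B3LYP-D3(BJ)/def2-SVP in the gas phase. And where does the step end? The path closes with a reaction energy in electronic energy between the minima at the two ends of the path at PBE0-D3(BJ)/def2-SVP//B3LYP-D3(BJ)/def2-SVP in the gas phase that comes to -58.1 kcal/mol. With the geometries unchanged, a better level, ωB97M-V/def2-TZVP, gives this step a reaction energy of -54.5 kcal/mol.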